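How high is the barrier for this step, and how long is the forming bond at its transition state?

Let us begin with what the forecaster could see, and what it could not. It had the drawn structures, the bonds that change, the level, the medium and the question. It had none of the calculation's numbers. The reaction it looked at is this: `c1cc(F)c(cc1NC(=O)c1[c:7]([cH:1][c:2](OC)cn1)C)[C@]1(N=C(N)[C@](C)(C(F)(F)F)OC1)C.[CH3:5]>>C[C@@]1(C(F)(F)F)OC[C@@](c2c(F)ccc(NC(=O)C3=NC=[C:2](OC)[C@H:1]([C:7]3C)[CH3:5])c2)(N=C1N)C`

What happens here is an attack of a small carbon radical on a carbon of a six-membered aromatic ring.

Read the labels first. C1 carries a hydrogen and sits in the ring between C7, which bears a methyl group, and C2, which bears the methoxy group. C5 is the carbon of the methyl radical. One bond forms, C1-C5. In the product C1 carries its hydrogen and the new methyl group, and the radical centre is drawn on C7. C7-C1 and C2-C1 are ring bonds of the reactant, and both are drawn as single bonds in the product.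

Now the reasoning from those structures. The forecaster reasoned that the ring nitrogen and the amide group would make the ring a better acceptor for a slightly nucleophilic methyl radical. It expected the methoxy group next to C1 to work mildly against that effect. The forecaster judged that the electronic barrier should be about the same as for addition to an unsubstituted aromatic ring, or a little lower. It reasoned that losing the ring's aromatic character would keep that barrier from being very small. It expected that two species becoming one would add an entropy penalty to the free energy. It expected soft modes to offset that penalty only slightly. For the geometry, the forecaster reasoned that an exothermic step should have an early saddle point and that the forming C1-C5 bond should be long there.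

Now for the calculation. Counting starts at the separated molecules, in gas-phase free energy (298 K and 1 atm, low modes treated after Grimme). OrbMol v2 (a neural network potential) supplied the energies and coordinates.

Taking the two sides of the step first, the calculation arrives at a reaction energy that comes to -5.8 kcal/mol between the separated, relaxed molecules of the two sides. For the saddle point between them, this step has a barrier of 17.8 kcal/mol. The blind guess of 17.5 kcal/mol for the barrier ended up 0.3 kcal/mol too low. The path was followed from one initial conformer.

Turning to the geometry, the two ring bonds at C1 appear as C7-C1 at 1.38 Å at the reactant end of the path and C2-C1 at 1.39 Å in the path's first minimum. The product has a C7-C1 distance of 1.50 Å at the path's product end, C2-C1 at 1.49 Å in the path's last minimum and C1-C5 at 1.55 Å at the path's product end. The saddle point has C7-C1 of length 1.41 Å at the transition state, C2-C1 at 1.41 Å in the transition state and C1-C5 at 2.20 Å at the saddle point. The guess of 2.29 Å for C1-C5 ended up 0.09 Å too long. The potential approximates ωB97M-V/def2-TZVPD. The energy of the separated reactants was raised by four tenths of a kcal/mol, a shift fitted to DFT on related steps.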